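I start with what is drawn. In `COc1ccc([CH:6]=[N+:8]=[N-:2])cc1` the carbon C6 carries one hydrogen and the para-methoxyphenyl ring, and it is joined to N8, which is joined to the terminal N2. In `C[C:1]#[CH:4]` the carbon C1 bears the methyl group and C4 bears only a hydrogen. The product is `COc1ccc([C@H:6]2[N:8]=[N:2][C:1](C)=[CH:4]2)cc1`. Two bonds form: C6-C4 closes and N2-C1 closes. The reacting atoms form a ring of five atoms at the transition state.

Now the height of the climb, judged from the structures alone. The forecaster reasoned that the aryl group spreads the charge of the diazo carbon into the ring. It reasoned that part of this stabilisation would go as that carbon pyramidalises. The methyl group was expected to make the alkyne a slightly poorer acceptor and so to push the barrier up somewhat. For the reaction energy the forecaster reasoned that two new sigma bonds would be paid for with one pi bond of the alkyne and the cumulated pi system. It expected the lost aryl conjugation to trim the energy release, with the step still expected to run strongly toward the product.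

I need a convention before any energy: what follows is electronic energy at ωB97M-V/def2-TZVP on geometries from B3LYP-D3(BJ)/def2-SVP in the gas phase wherever nothing else is named, with each barrier counted from the separated molecules. For the climb I get a 16.9 kcal/mol barrier in electronic energy above the separated molecules at ωB97M-V/def2-TZVP//B3LYP-D3(BJ)/def2-SVP in the gas phase. On that number, the blind forecast of 16.0 kcal/mol for the barrier in electronic energy above the separated molecules at ωB97M-V/def2-TZVP//B3LYP-D3(BJ)/def2-SVP in the gas phase came out 0.9 kcal/mol too low, which counts as a hit. Across the whole step I find a reaction energy of -53.6 kcal/mol in electronic energy between the separate, relaxed molecules of the two sides at ωB97M-V/def2-TZVP//B3LYP-D3(BJ)/def2-SVP in the gas phase. The blind forecast of -43.0 kcal/mol for the reaction energy in electronic energy between the separate, relaxed molecules of the two sides at ωB97M-V/def2-TZVP//B3LYP-D3(BJ)/def2-SVP in the gas phase came out 10.6 kcal/mol too high.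

Next question: from where do I count? The two partners can meet in a complex, and from that zero the same saddle point stands as a 20.3 kcal/mol barrier in electronic energy above the complex of the two partners at ωB97M-V/def2-TZVP//B3LYP-D3(BJ)/def2-SVP in the gas phase.

Then I change the level and keep the geometries. Side by side, keeping the structures of the saddle point and of the minima on both sides as B3LYP-D3(BJ)/def2-SVP gave them, the barrier in electronic energy above the separated molecules in the gas phase is 13.5 kcal/mol at B3LYP-D3(BJ)/def2-SVP, 11.7 kcal/mol at B3LYP-D3(BJ)/6-31G(d), 18.9 kcal/mol at M06-2X/def2-TZVP and 16.9 kcal/mol at ωB97M-V/def2-TZVP. Against the geometry's own level, going from B3LYP-D3(BJ)/def2-SVP to B3LYP-D3(BJ)/6-31G(d)//B3LYP-D3(BJ)/def2-SVP, in electronic energy in the gas phase, lowers the barrier, counted from the separated molecules, by 1.8 kcal/mol. In the other direction, going from B3LYP-D3(BJ)/def2-SVP to M06-2X/def2-TZVP//B3LYP-D3(BJ)/def2-SVP, in electronic energy in the gas phase, raises the barrier, counted from the separated molecules, by 5.3 kcal/mol.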